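Can you walk me through what happens to the atoms when this azide meets this alkene?

Gladly, and we begin with nothing but the drawing. Here is the reaction, with labels on the reacting atoms: `Clc1cccc([N:8]=[N+:5]=[N-:9])c1.CO/[CH:7]=[CH:1]/C#N>>CO[C@@H:7]1[N:8](c2cccc(Cl)c2)[N:5]=[N:9][C@H:1]1C#N`

On the left, the azide is a chain of three nitrogens, N8, N5 and N9. N8 carries the benzene ring with its chlorine, N5 in the middle carries the positive formal charge, and N9 at the end carries the negative one. In the alkene, C7 carries the methoxy group and C1 carries the cyano group, and each of the two carbons also holds one hydrogen. These two carbons share the double bond. On the right, every one of those groups stays where it was: the methoxy group on C7, the cyano group on C1, the ring on N8.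

The step drawn here, read from left to right, is a 1,3-dipolar cycloaddition of an azide to an alkene.

Whenever we talk about bonds from here on, by bond order is meant the Wiberg bond order in the IAO basis, by charge the IAO charge.

Now compare the two sides atom by atom. Two bonds form, N8-C7 and N9-C1. C7-C1 drops to a single bond. N8-N5 drops to a single bond. The product holds a five-membered ring, with N5 and N9 joined by a double bond inside it.

One convention for the energies ahead: unless the sentence names something else, read every energy as electronic energy at B3LYP-D3(BJ)/def2-SVP in the gas phase and every barrier as measured from the complex of the two partners.

Look at the pairs N8 and C7, and N9 and C1, near the start of the stretch. 4% into the stretch of the path in which the bonds change, the electronic energy at B3LYP-D3(BJ)/def2-SVP in the gas phase stands at 13.3 kcal/mol above the complex of the two partners; N8-C7 is 2.43 Å long (bond order 0.07), N9-C1 is 2.65 Å long (0.04).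

Keep those same atoms in view and ask: where does the transition state lie? The transition state lies at 47% of the stretch of the path in which the bonds change. How far have the forming bonds come there? At the transition state the two forming bonds stand, on average, at 38% of their change in bond order; under 40% counts as early and over 60% as late, so it is early; the per cent of the stretch measures something else, the place on the way. And how high does that point stand? The calculation gives a 23.6 kcal/mol barrier at B3LYP-D3(BJ)/def2-SVP in the gas phase, in electronic energy, above the complex of the two partners, and beside it a 27.7 kcal/mol barrier at ωB97M-V/def2-TZVP//B3LYP-D3(BJ)/def2-SVP in the gas phase, in electronic energy, above the complex of the two partners. Along the path the bonds change in one stage.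

Now take N8-C7 and N9-C1 again, past the transition state. 74% into the stretch of the path in which the bonds change, the electronic energy at B3LYP-D3(BJ)/def2-SVP in the gas phase stands at 14.6 kcal/mol above the complex of the two partners; N8-C7 is 1.82 Å long (bond order 0.65), N9-C1 is 1.79 Å long (0.74).

The path goes on beyond the point at 74% of that stretch: the energy there is still 24.9 kcal/mol above the minimum at the product end of the path. The step as a whole carries a -10.3 kcal/mol reaction energy at B3LYP-D3(BJ)/def2-SVP in the gas phase, in electronic energy, between the minima at the two ends of the path.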